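`[CH3:1][OH:8].FC(F)[C:3](C1CCCC1)=[O:5]>>[CH2:1]=[O:8].FC(F)[C@@H:3](C1CCCC1)[OH:5]`

`[CH3:1][OH:8].Fc1cc(F)cc([C:3](C(F)F)=[O:5])c1>>[CH2:1]=[O:8].Fc1cc(F)cc([C@@H:3](C(F)F)[OH:5])c1`

Read from left to right, both reactions drawn here are of one class: each is an uncatalysed transfer of two hydrogens from an alcohol to a carbonyl group.

The single change between the two structures is the group on C3. The cyclopentyl member carries a saturated ring of five carbons, and the 3,5-difluorophenyl member carries a benzene ring of six carbons with a fluorine atom on each of the two carbons meta to the point of attachment. Each group is joined through one ring carbon directly to C3, so the varied group stands on an atom that takes up a new bond. The alcohol in both reactions is methanol: C1 carries H1 and O8, and O8 carries H8. The other reactant is a ketone, in which C3 is double-bonded to O5 and bears a difluoromethyl group beside the varied group; the difluoromethyl group is identical in both members. In both reactions two bonds form, H1-C3 and H8-O5, and two bonds break, H1-C1 and O8-H8. C1-O8 rises to a double bond, and C3-O5 drops to a single bond. One product is formaldehyde, the same molecule in both reactions. The other is a secondary alcohol, in which C3 bears the former H1, the hydroxyl oxygen O5, the difluoromethyl group and the varied group, and is drawn with one defined configuration.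

A gap is called only where it is larger than 1.0 kcal/mol; the level and the medium stay the same throughout: B3LYP-D3(BJ)/def2-SVP, in the gas phase; for either member a barrier is the height above the separated molecules; one set of geometries, from B3LYP-D3(BJ)/def2-SVP, serves both kinds of energy, and the harmonic frequencies come from there too; 298.15 K and 1 atm, ideal gas, are the conditions of the free energies; the free energy, unlike the electronic energy, counts that two separate molecules give up free motion to reach one saddle point.

In electronic energy, the cyclopentyl member has a barrier of 20.1 kcal/mol and the 3,5-difluorophenyl member one of 21.2 kcal/mol: the two lie 1.1 kcal/mol apart, and the cyclopentyl member has the lower barrier.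

The barriers in free energy are 30.2 kcal/mol for the cyclopentyl member and 30.2 kcal/mol for the 3,5-difluorophenyl member, alike to the tenth and so too close to call.

The barriers move by +10.1 kcal/mol for the cyclopentyl member and by +9.0 kcal/mol for the 3,5-difluorophenyl member between electronic energy and free energy; taken as the 3,5-difluorophenyl member's barrier less the cyclopentyl member's, the gap is +1.1 kcal/mol in electronic energy and 0.0 kcal/mol in free energy, a move of 1.1 kcal/mol.

With 250 pairs of 226 reactions of this class counted, 9.8 kcal/mol is the median size of a barrier's move and 0.5 kcal/mol that of a gap's; eight of ten gaps move by 0.9 kcal/mol or less; where the gap is called in electronic energy, in 136 pairs, the order holds in free energy in 110, turns in none and is too close to call in 26; this pair is one of those counted.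

For a further pair of this class, carry the gap over from electronic energy to free energy unchanged and allow 0.9 kcal/mol, which covers eight cases of ten; against a gap's 0.5 kcal/mol, a barrier's own median move is 9.8 kcal/mol: twice as much or more; these numbers are on the change of the kind of energy alone, not on how true the harmonic treatment is.

This pair's gap moves by 1.1 kcal/mol, beyond the 0.9 kcal/mol that eight of ten keep; the cyclopentyl member has the lower barrier in electronic energy; in free energy the two are too close to call.

How often such an estimate holds was counted on some computed cases of the class; for further cases it may hold less often.

Outside that comparison, on the same geometries, the more reliable ωB97M-V/def2-TZVP gives electronic barriers of 29.8 kcal/mol for the cyclopentyl member and 30.4 kcal/mol for the 3,5-difluorophenyl member.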